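`C[Si-:4](C)[S@H+:7]CCC(F)F`

Si4 carries two methyl groups, and S7 carries H7 and a three-carbon chain that ends in a carbon bearing two fluorine atoms, in the reaction `C[Si-:4](C)[S@H+:7]CCC(F)F>>C[SiH:4](C)[S:7]CCC(F)F`. As drawn, from left to right, this step is a shift of a hydrogen from sulfur to silicon in the Lewis adduct of a silylene with a single thiol molecule, the second half of the insertion into the S-H bond, computed in the gas phase. In the reactant, Si4 has a formal negative charge and three bonds, to the two methyl carbons and to S7. S7 has a formal positive charge and three bonds, to Si4, to H7 and to the methylene carbon of the chain. The Si4-H7 bond forms and the S7-H7 bond breaks in the same step, and H7 passes from S7 to Si4. In the product, every atom is formally neutral. Si4 there has four bonds, to the two methyl carbons, S7 and the former H7. S7 has two bonds, to Si4 and the methylene carbon. Every barrier is taken from the reactant at its lowest located minimum; nothing was optimised in a solvent model: the gas-phase geometries are kept, and the energy in such a model is computed on them as they are; every barrier here is an electronic energy at B3LYP-D3(BJ)/def2-SVP. This step has a barrier of 9.9 kcal/mol in the gas phase and one of 13.4 kcal/mol in a conductor-like polarizable continuum model of acetonitrile, a shift of +3.5 kcal/mol with the change of medium. Across the 141 steps counted in this class, the shifts centre on a median of +3.7 kcal/mol, with eight of ten inside +2.8 kcal/mol to +4.6 kcal/mol; this step does not belong to those counted and lies within that span. Turning to a further step of this class, the estimate of the barrier in the conductor-like model of acetonitrile is the value in the gas phase plus 3.7 kcal/mol; the margin on that is 0.9 kcal/mol (so far does the span reach from its median); the margin tells how well the one medium's barrier can stand in for the other's, nothing on the continuum model's accuracy. This step's barrier by the rule is 9.9 kcal/mol plus 3.7 kcal/mol, which is 13.6 kcal/mol, while the conductor-like model of acetonitrile gives 13.4 kcal/mol; the gap, 0.2 kcal/mol, lies inside the margin; without the 3.7 kcal/mol of the rule the gap is 3.5 kcal/mol.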